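In `CC(C)(c1ccoc1)[C:2]#[CH:1].C[BH:4]C>>CC(C)(c1ccoc1)/[CH:2]=[CH:1]/[B:4](C)C`, the bonds to make are C1-B4 and C2-H4, and the bond to break is B4-H4. As drawn, from left to right, this step is a hydroboration of an alkyne by a free monomeric borane, boron and hydrogen adding to one side over four centres. The left side holds two molecules. The alkyne `[CH:1]#[C:2]C(C)(C)c1ccoc1` is a terminal one: C1 carries one hydrogen, and C2 is joined to a carbon that holds two methyl groups and a furan ring. That ring has five atoms, one of them oxygen, and it is attached through a ring carbon with no bond to the oxygen. The borane `C[BH:4]C` is dimethylborane: B4 carries two methyl groups and H4. The right side holds one molecule, the alkenylborane `C[B:4](C)/[CH:1]=[CH:2]/C(C)(C)c1ccoc1`. H4 passes from B4 to C2, and C1 becomes the third carbon neighbour of B4. C1 now carries B4 and one hydrogen, while C2 carries the former H4 and the carbon with the two methyl groups. C1-C2, a triple bond in the alkyne, is drawn as a double bond in the product. Across that double bond, B4 and the carbon with the two methyl groups are drawn trans. By reaction energy is meant the difference between the separate, relaxed molecules of the two sides; the energies are electronic, in the gas phase; both levels are run on one set of geometries, from B3LYP-D3(BJ)/def2-SVP. This step's reaction energy is -54.9 kcal/mol at B3LYP-D3(BJ)/def2-SVP and -50.3 kcal/mol at B3LYP-D3(BJ)/def2-TZVP: a shift of +4.6 kcal/mol. Over 104 counted steps of this class, the same change of level shifts the reaction energy by +4.4 kcal/mol in the median, by +4.0 kcal/mol to +5.3 kcal/mol in eight of ten; among those counted, this step lies inside that span. With a further step of this class in hand, the reaction energy at B3LYP-D3(BJ)/def2-TZVP is estimated as the one at B3LYP-D3(BJ)/def2-SVP plus 4.4 kcal/mol, with a margin of 0.9 kcal/mol, as far as that span reaches from the median; what the margin covers is the shift's spread among the counted steps, not the error of either level. This step by the rule: -54.9 kcal/mol plus 4.4 kcal/mol comes to -50.5 kcal/mol, against -50.3 kcal/mol at B3LYP-D3(BJ)/def2-TZVP, a gap of 0.2 kcal/mol, inside the margin.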